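Question: for the ring closure `N[c:2]1[cH:6]o[c:7](O)[c:1]1N>>N[C:2]1=[C:1](N)[C:7]2(O)O[CH:6]21`, what did a forecast made from the structures alone say about the barrier, the length of the forming bond and the position of the transition state, and what does the calculation give?

The forecaster could see the two drawn structures, the list of bonds that change, and the method and medium to be used. It could see no energy, no distance and no bond order from the calculation.

The structures themselves say this. The reactant `N[c:2]1[cH:6]o[c:7](O)[c:1]1N` is a five-membered ring of four carbons and one oxygen. C7 and C6 are the two carbons next to the ring oxygen. C7 bears the hydroxyl group, C6 a hydrogen, and C1 and C2 bear one amino group each. In the product `N[C:2]1=[C:1](N)[C:7]2(O)O[CH:6]12` the new bond C7-C6 forms across the ring. That bond closes a three-membered ring of C7, C6 and the oxygen, fused to a four-membered carbon ring of C1, C2, C6 and C7. The only double bond left in the drawing lies between the two carbons that carry the amino groups.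

The forecaster reasoned that the closure would give up the delocalised pi system of the five-membered ring. It reasoned that two small rings would have to be built in the same step. It also thought that the sense of rotation needed for an allowed four-electron closure could not be reached in so short a ring, so the barrier should be very high. The forecaster argued that the three donor substituents would trim the barrier without altering its nature. The forecaster judged that the product should lie high above the reactant, so that the transition state should look like the product. For that reason it expected the distance between C7 and C6 at the saddle point to be on its way toward a single bond.

Now the calculation, beginning with geometry. It gives C7-C6 measuring 1.86 Å at the transition state, against C7-C6 measuring 1.46 Å at the product end of the path. The saddle point has a single imaginary frequency of 510i cm-1, and the path runs in one stage.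

For the electronic picture, charges are IAO charges and bond orders are Wiberg bond orders in the IAO basis, at B3LYP-D3(BJ)/def2-SVP. The calculation gives a C7-C6 bond order of 0.49 at the transition state, and C7-C6 has covered 47% of the way to its product bond order. Around the four-membered ring it gives a C7-C1 bond order of 0.97, a C1-C2 bond order of 1.54 and a C2-C6 bond order of 0.98. The two carbons that join are polarised in opposite senses: the calculation finds C7 with a charge of 0.34 e at the reactant end of the path and C6 with a charge of -0.11 e. At the saddle point it finds C7 with a charge of 0.47 e at the transition state and C6 with a charge of -0.25 e.

The energies come next, and energies are given in electronic energy at ωB97M-V/def2-TZVP//B3LYP-D3(BJ)/def2-SVP in the gas phase, unless something else is named, and a barrier is counted from the minimum at the reactant end of the path. The calculation gives a barrier of 77.1 kcal/mol in electronic energy above the minimum at the reactant end of the path at ωB97M-V/def2-TZVP//B3LYP-D3(BJ)/def2-SVP in the gas phase. For the step as a whole it gives a reaction energy of 54.6 kcal/mol in electronic energy between the minima at the two ends of the path at ωB97M-V/def2-TZVP//B3LYP-D3(BJ)/def2-SVP in the gas phase.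

The verdicts follow, guess by guess. On the height of the climb: the blind forecast of 68.0 kcal/mol for the barrier in electronic energy above the minimum at the reactant end of the path at ωB97M-V/def2-TZVP//B3LYP-D3(BJ)/def2-SVP in the gas phase came out 9.1 kcal/mol too low. On the forming bond: the blind forecast of 2.00 Å for C7-C6 at the transition state came out 0.14 Å too long, which counts as a hit. On where the saddle point lies along the path: the blind forecast that the transition state would be late does not hold: this is a central transition state.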